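`CC[C:8](/[CH:6]=[N:2]/c1ccc(C(C)=O)cc1)=[N+:5]=[N-:1]`

I start with what has to be made and what has to be broken. The bond to make is N2-N1: the imine nitrogen N2 has to be joined to the end nitrogen of the diazo group, N1. Nothing leaves the molecule, and no new atom comes in. Here is the reaction as drawn: `CC[C:8](/[CH:6]=[N:2]/c1ccc(C(C)=O)cc1)=[N+:5]=[N-:1]>>CC[c:8]1[cH:6][n:2](-c2ccc(C(C)=O)cc2)[n:1][n:5]1`. As drawn, from left to right, this step is a ring closure of an alpha-diazoimine to a 1,2,3-triazole.

Now the drawing, atom by atom. In the reactant, C8 carries the ethyl group and the diazo group, with N5 attached to C8 and N1 at the end. N5 has a positive formal charge and N1 a negative one. C6 bears one hydrogen, sits between C8 and N2, and is double-bonded to N2. N2 carries a benzene ring, and that ring has an acetyl group at the position opposite N2. The product has a five-membered ring with three nitrogens and two carbons, and it is drawn with no formal charges. Beyond the new bond, the drawing shows three other changes: N2-C6 and C8-N5 drop to single bonds, and C6-C8 rises to a double bond. The ethyl group and the acetyl group are drawn the same on both sides. What I want to know is the height of the climb and where on the path its top sits.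

For what comes next, the level is B3LYP-D3(BJ)/def2-SVP in the gas phase, the energies are given in electronic energy and a barrier is counted from the minimum at the reactant end of the path, unless something else is named. Also, by bond order is meant the Wiberg bond order in the IAO basis. The path has a single stage. Computed along the path, with the eye on N2 and N1, once 1% of the stretch of the path in which the bonds change lies behind, the electronic energy at B3LYP-D3(BJ)/def2-SVP in the gas phase has come to 5.6 kcal/mol above the minimum at the reactant end of the path; N2-N1 measures 2.62 Å (bond order 0.13).

How high does the energy go between the two ends of the path? In the calculation the step carries a barrier of 7.0 kcal/mol above the minimum at the reactant end of the path, in electronic energy at B3LYP-D3(BJ)/def2-SVP in the gas phase. Beside that stands a barrier of 9.2 kcal/mol above the minimum at the reactant end of the path, in electronic energy at ωB97M-V/def2-TZVP//B3LYP-D3(BJ)/def2-SVP in the gas phase.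

Where does the transition state lie? The transition state comes at 29% of the stretch of the path in which the bonds change. And how far has the bond change come there? Judged by how far the bond change has come at the transition state, 20% (under 40% early, over 60% late), the transition state is early; the per cent of the stretch says where it lies on the way, which is another measure. Again with N2 and N1 in view, once 29% of the stretch of the path in which the bonds change lies behind, the electronic energy at B3LYP-D3(BJ)/def2-SVP in the gas phase has come to 7.0 kcal/mol above the minimum at the reactant end of the path; N2-N1 measures 2.29 Å (bond order 0.30).

The path goes on beyond the point at 29% of that stretch: the energy there is still 26.7 kcal/mol above the minimum at the product end of the path. For the whole step the calculation gives a -19.7 kcal/mol reaction energy between the minima at the two ends of the path, in electronic energy at B3LYP-D3(BJ)/def2-SVP in the gas phase.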